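`C[S@@:2](=[O:8])[S:6][CH:3](CC#N)CC#N`

The reacting atoms H3, C3, S6, S2 and O8 form a ring of five atoms, in the reaction as drawn: `C[S@@:2](=[O:8])[S:6][CH:3](CC#N)CC#N>>C[S:2][OH:8].N#CC[C:3](CC#N)=[S:6]`. As drawn, from left to right, this step is a syn elimination of a thiosulfinate over five centres, giving a thiocarbonyl compound and a sulfenic acid. On the left stands one molecule, `C[S@@:2](=[O:8])[S:6][CH:3](CC#N)CC#N`. Its two sulfur atoms are joined to each other, S2 carrying O8 as a drawn double bond and S6 carrying C3, and H3 is the hydrogen on C3. S2 also bears a methyl group, and the drawing gives it a defined configuration. C3 also bears two identical arms, each a methylene group ending in a cyano group, and with two such arms it is no stereocentre. On the right stand two separate molecules. One is the sulfenic acid `C[S:2][OH:8]`, which holds S2, O8 and H3. The other is the thiocarbonyl compound `N#CC[C:3](=[S:6])CC#N`, which holds C3 and S6, with the two arms on C3. The drawing of the sulfenic acid has no configuration mark at S2. One bond is new on the product side, H3-O8. Two bonds are gone: H3-C3, and S6-S2, the link between the two halves of the reactant. The two remaining ring bonds stay in place with a new order: C3-S6 rises to a double bond, and S2-O8 drops to a single bond. In this class one molecule becomes two; both reaction energies are taken between the separate, relaxed molecules of the two sides, the reactant side's energy being taken off the product side's; a single level serves throughout, B3LYP-D3(BJ)/def2-SVP in the gas phase, for geometries and harmonic frequencies too; 298.15 K, every species an ideal gas at 1 atm. This step has an electronic reaction energy of 19.2 kcal/mol; in free energy it stands at 4.3 kcal/mol: a correction of -14.9 kcal/mol. One molecule ends as two, so vibration has turned into free motion: the entropy term alone comes to -13.0 kcal/mol; zero-point energy and thermal enthalpy make up the other -1.9 kcal/mol of the correction. Class aside, over 8,144 computed steps in which one molecule becomes two, none larger than 24 non-hydrogen atoms, the median correction is -15.1 kcal/mol, four in five from -17.1 kcal/mol to -13.3 kcal/mol; a step of an unknown class can go by this: take 15.1 kcal/mol off its electronic reaction energy, give or take 2.0 kcal/mol. The margin is too narrow for some kinds of splitting, though, which take off about 18 kcal/mol. Within the class, over 83 counted steps, the correction has its median at -14.2 kcal/mol; -15.4 kcal/mol to -13.5 kcal/mol holds four of five; this step's own correction lies inside that range. The class's rule gives a further step's reaction energy in free energy as its electronic reaction energy less 14.2 kcal/mol, give or take 1.2 kcal/mol, as far as that range reaches from the median; it is the correction's spread that the margin measures: how accurate the reaction energy is at this level is another matter. The coarser rule, worked on this step, gives 4.1 kcal/mol where the calculation has 4.3 kcal/mol: 0.2 kcal/mol apart, inside the coarser rule's margin of 2.0 kcal/mol. By the class's median, 19.2 kcal/mol less 14.2 kcal/mol, the estimate for this step is 5.0 kcal/mol: a gap of 0.7 kcal/mol to the computed 4.3 kcal/mol, inside the class's margin of 1.2 kcal/mol; of the two the rule by the count of molecules lands nearer.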